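In `O=C1C[C@@]2(C[C@@H:4]3[C:5](=O)[O:7][C@H:8]2[CH:1]=[CH:2]3)C(=O)O1>>O=[C:5]=[O:7].O=C1C[C@@]2(C[CH:4]=[CH:2][CH:1]=[CH:8]2)C(=O)O1` the bonds that have to be broken are C4-C5 and C8-O7, while C4-C2, C1-C8, O7-C5 and C2-C1 stay in place and change their bond order.

As drawn, from left to right, this step is a retro-Diels-Alder loss of carbon dioxide from the bicyclic adduct of a 2-pyrone and an alkene.

The reactant is built on two bridgehead carbons, C4 and C8, each bearing one hydrogen and joined by three bridges of two atoms each. One bridge is the lactone unit: C5 carries the carbonyl oxygen and is bonded to C4, and the ring oxygen O7 is bonded to C8. Another is the alkene bridge, in which C1 and C2 each bear one hydrogen, with C1 bonded to C8 and C2 bonded to C4. The third runs from C4 through a methylene group to a quaternary carbon bonded to C8.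

That quaternary carbon is a spiro centre. It also belongs to a five-membered cyclic anhydride, whose ring consists of the spiro carbon, a methylene group, two carbonyl carbons and one oxygen; one of the carbonyl carbons is bonded directly to the spiro carbon.

C4-C5 breaks and C8-O7 breaks. C5, O7 and the carbonyl oxygen on C5 make up the carbon dioxide, in which O7-C5 rises to a double bond. In the other product, C4-C2 and C1-C8 each rise to a double bond and C2-C1 drops to a single bond. The six-membered carbocycle through C4, C2, C1, C8, the spiro carbon and the methylene group now stands alone as a cyclohexa-1,3-diene ring, spiro-joined to the anhydride.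

In this class one molecule passes through the saddle point; level, geometries and harmonic frequencies: B3LYP-D3(BJ)/def2-SVP, gas phase; both barriers count from the reactant at its lowest located minimum. Zero-point energy is what a molecule's vibrations keep at absolute zero; a barrier takes in its change from starting point to saddle point. 32.5 kcal/mol in electronic energy, 30.0 kcal/mol with zero-point energy: a correction of -2.5 kcal/mol. 59 reactions counted for the class: a median correction of -2.7 kcal/mol, four in five between -2.8 kcal/mol and -2.5 kcal/mol. A margin of 0.2 kcal/mol around the electronic barrier less 2.7 kcal/mol took in at least four in five of these reactions: keep it for a further reaction. Here: 32.5 kcal/mol less 2.7 kcal/mol leaves 29.8 kcal/mol, against 30.0 kcal/mol computed: 0.2 kcal/mol apart, inside the margin. With the geometries unchanged, a better level, ωB97M-V/def2-TZVP, gives this step an electronic barrier of 39.5 kcal/mol.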